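Picture a ring of five atoms: at the transition state of either path in today's case, that ring is where the bonds change. Which atoms make it up? You have two molecules in front of you. The molecule `CC(=O)[CH:4]=[N+:5]=[N-:9]` brings C4, N5 and N9, and `Fc1ccc(C[C:3]#[CH:6])cc1` brings the two alkyne carbons: C3, which carries the fluorobenzyl group, and C6, which carries a hydrogen. C4 and N9 stand at the two ends of their three-atom chain. Each of them takes one alkyne carbon.

And there is the fork, with two ways to pair these ends. On the substituted carbon at nitrogen path, drawn as `CC(=O)[CH:4]=[N+:5]=[N-:9].Fc1ccc(C[C:3]#[CH:6])cc1>>CC(=O)[C@H:4]1[N:5]=[N:9][C:3](Cc2ccc(F)cc2)=[CH:6]1`, C4-C6 and N9-C3 form. On the substituted carbon at carbon path, drawn as `CC(=O)[CH:4]=[N+:5]=[N-:9].Fc1ccc(C[C:3]#[CH:6])cc1>>CC(=O)[C@H:4]1[N:5]=[N:9][CH:6]=[C:3]1Cc1ccc(F)cc1`, C4-C3 and N9-C6 form. In both drawings, C4-N5 drops to a single bond, and C3-C6 drops from a triple to a double bond.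

What is open? You want to know how far the new bonds have come at each transition state, what barrier each path has, and whether the two paths differ in energy at all.

Progress needs a yardstick: by bond order is meant the Wiberg bond order in the IAO basis, at B3LYP-D3(BJ)/def2-SVP. Start with the substituted carbon at nitrogen path. Its optimised saddle point has lengths of 2.20 Å for C4-C6 and 2.26 Å for N9-C3 at the transition state of the substituted carbon at nitrogen path. How far have these two bonds come? C4-C6 stands at 31% of its change in bond order, and N9-C3 stands at 25% of its change in bond order.

Now turn to the substituted carbon at carbon path, where the calculation has lengths of 2.27 Å for C4-C3 and 2.18 Å for N9-C6 at the transition state of the substituted carbon at carbon path. And the progress of this pair? C4-C3 stands at 29% of its change in bond order, and N9-C6 stands at 29% of its change in bond order.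

Next come the energies, and you need their convention: unless the sentence names something else, read every energy as electronic energy at ωB97M-V/def2-TZVP on geometries from B3LYP-D3(BJ)/def2-SVP in the gas phase and every barrier as measured from the separated molecules. How high does each barrier stand? The barrier in electronic energy above the separated molecules at ωB97M-V/def2-TZVP//B3LYP-D3(BJ)/def2-SVP in the gas phase on the substituted carbon at carbon path, 16.4 kcal/mol, and that on the substituted carbon at nitrogen path, 16.8 kcal/mol, are about the same. What is the gap between them? The barrier in electronic energy above the separated molecules at ωB97M-V/def2-TZVP//B3LYP-D3(BJ)/def2-SVP in the gas phase of the substituted carbon at nitrogen path and that of the substituted carbon at carbon path lie 0.4 kcal/mol apart, which counts as about the same. Can you name a winner? The substituted carbon at carbon path and the substituted carbon at nitrogen path lie too close to name a winner.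

What, then, can you say about the two transition states themselves? Take it one question at a time. Where do they stand along the reaction? The transition state is early in both paths. Does one new bond run ahead of its partner on the substituted carbon at carbon path? C4-C3 and N9-C6 are about equally far along at the transition state of the substituted carbon at carbon path.

Now look past the saddle points to the two rings, `CC(=O)[C@@H:4]1[CH:6]=[C:3](Cc2ccc(F)cc2)[N:9]=[N:5]1` and `CC(=O)[C@H:4]1[N:5]=[N:9][CH:6]=[C:3]1Cc1ccc(F)cc1`. In the one, C3 is bonded to N9; in the other, C3 is bonded to C4. How do their reaction energies compare? The reaction energy in electronic energy between the separate, relaxed molecules of the two sides at ωB97M-V/def2-TZVP//B3LYP-D3(BJ)/def2-SVP in the gas phase on the substituted carbon at carbon path, -51.5 kcal/mol, and that on the substituted carbon at nitrogen path, -51.0 kcal/mol, are about the same.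

Finally, turn to the energies from the geometry optimisation itself, where the barrier in electronic energy above the separated molecules at B3LYP-D3(BJ)/def2-SVP in the gas phase on the substituted carbon at nitrogen path, 13.1 kcal/mol, is higher than that on the substituted carbon at carbon path, 11.0 kcal/mol.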